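As drawn, the dipole `C[N-:5][N+:1]#[C:4]C(F)(F)F` carries a methyl group on its anionic terminal nitrogen N5, a formal positive charge on the central nitrogen N1, and a trifluoromethyl group on the carbon C4. The alkyne `CCO[C:8]#[CH:3]` bears an ethoxy group on C8, while C3 holds only a hydrogen. In the product `CCO[c:8]1[c:4](C(F)(F)F)[n:1][n:5](C)[cH:3]1` two new bonds appear: C4-C8 forms and N5-C3 forms. The trifluoromethyl and ethoxy groups then stand on neighbouring ring carbons. At the saddle point the reacting atoms form a ring of five atoms.

The forecaster reasoned that the trifluoromethyl group would bring down the empty orbital of the dipole and that the ethoxy group would push up the filled orbital of the alkyne. The forecaster thought that a dipole of this type should need only a slight bending to reach the transition state. It reasoned that this pairing of ends would put the two substituents side by side at some cost, and that the orbital coefficients would be imperfectly matched, so it expected a barrier somewhat above the lowest values of such dipoles. For the reaction energy, the forecaster argued that exchanging a triple bond and an unstable dipole for two sigma bonds and a pyrazole ring should release a great deal of energy.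

A convention is needed before any value is quoted: what follows is electronic energy at ωB97M-V/def2-TZVP on geometries from B3LYP-D3(BJ)/def2-SVP in the gas phase wherever nothing else is named, with each barrier counted from the separated molecules. For this saddle point the calculation gives a barrier in electronic energy above the separated molecules at ωB97M-V/def2-TZVP//B3LYP-D3(BJ)/def2-SVP in the gas phase that comes to 9.2 kcal/mol. On the height of the step, the blind forecast of 10.0 kcal/mol for the barrier in electronic energy above the separated molecules at ωB97M-V/def2-TZVP//B3LYP-D3(BJ)/def2-SVP in the gas phase was 0.8 kcal/mol too high, which counts as a hit. The overall change comes out as a reaction energy of -119.7 kcal/mol in electronic energy between the separate, relaxed molecules of the two sides at ωB97M-V/def2-TZVP//B3LYP-D3(BJ)/def2-SVP in the gas phase. The blind forecast of -78.0 kcal/mol for the reaction energy in electronic energy between the separate, relaxed molecules of the two sides at ωB97M-V/def2-TZVP//B3LYP-D3(BJ)/def2-SVP in the gas phase was 41.7 kcal/mol too high.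

The same saddle point can also be referred to another starting point. The two molecules form a complex on their way together, and from there one obtains a barrier in electronic energy above the complex of the two partners at ωB97M-V/def2-TZVP//B3LYP-D3(BJ)/def2-SVP in the gas phase that comes to 14.0 kcal/mol. With the geometries' own method, counted from the complex of the two partners the barrier in electronic energy at B3LYP-D3(BJ)/def2-SVP in the gas phase is 7.9 kcal/mol higher than counted from the separated molecules. The depth of the complex is no sharp number here: in a double-zeta basis close partners borrow each other's basis functions, and that lowers both the complex and the transition state by a few kcal/mol against the separated molecules.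

There remains the choice of method on fixed geometries. Side by side, the barrier in electronic energy above the separated molecules in the gas phase, always with the saddle point and the minima on both sides as optimised at B3LYP-D3(BJ)/def2-SVP, comes to 5.0 kcal/mol at B3LYP-D3(BJ)/def2-SVP, 8.9 kcal/mol at M06-2X/6-311+G(d,p), 11.1 kcal/mol at M06-2X/def2-TZVP, 11.3 kcal/mol at ωB97X-D/def2-TZVP and 9.2 kcal/mol at ωB97M-V/def2-TZVP. Expressed as displacements, set against B3LYP-D3(BJ)/def2-SVP, M06-2X/6-311+G(d,p)//B3LYP-D3(BJ)/def2-SVP raises the barrier, counted from the separated molecules, by 3.9 kcal/mol, both in electronic energy in the gas phase. With the other basis for the same functional, set against B3LYP-D3(BJ)/def2-SVP, M06-2X/def2-TZVP//B3LYP-D3(BJ)/def2-SVP raises the barrier, counted from the separated molecules, by 6.1 kcal/mol, both in electronic energy in the gas phase. Finally, set against B3LYP-D3(BJ)/def2-SVP, ωB97X-D/def2-TZVP//B3LYP-D3(BJ)/def2-SVP raises the barrier, counted from the separated molecules, by 6.3 kcal/mol, both in electronic energy in the gas phase.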